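Bonds to make, read off the labels in `COC(=O)[N-:4][N+:9](C)=[CH2:8].CC(=O)N[CH:5]=[CH2:3]>>COC(=O)[N:4]1[N:9](C)[CH2:8][CH2:3][C@H:5]1NC(C)=O`: C8-C3 and N4-C5. As drawn, neither partner loses a bond outright. C8-N9 drops to a single bond, and C3-C5 drops to a single bond.

The step drawn here, read from left to right, is a 1,3-dipolar cycloaddition of an azomethine imine to an alkene.

Reading the left side: the dipole is a chain of three atoms, C8, N9 and N4, with the positive charge drawn on N9 and the negative charge on N4. N9 carries a methyl group and N4 carries the methyl ester group. The alkene has its acetamido group on C5, and C3 is the bare methylene end. The product has a five-membered ring. Its ring atoms are N4, N9, C8, C3 and C5, and the acetamido group stays on C5. The saddle point on this path is the endo one.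

Two things to pin down for later. How high is the barrier at this one saddle point? And how many different numbers can honestly be quoted for it?

Convention for these notes: energies are given in electronic energy at ωB97M-V/def2-TZVP//B3LYP-D3(BJ)/def2-SVP in the gas phase and a barrier is counted from the separated molecules, unless something else is named.

Starting from the bare electronic energy, the calculation finds a barrier that comes to 5.0 kcal/mol above the separated molecules, in electronic energy at ωB97M-V/def2-TZVP//B3LYP-D3(BJ)/def2-SVP in the gas phase.

Next kind along: zero-point energy. The step then shows a barrier that comes to 7.1 kcal/mol above the separated molecules, in electronic energy with zero-point energy at ωB97M-V/def2-TZVP//B3LYP-D3(BJ)/def2-SVP in the gas phase.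

The enthalpy of activation is the difference in enthalpy between the saddle point and the separated molecules. For this step the figure is a barrier that comes to 6.2 kcal/mol above the separated molecules, in enthalpy at ωB97M-V/def2-TZVP//B3LYP-D3(BJ)/def2-SVP in the gas phase.

Now free energy, with the harmonic treatment of all modes. Here the step has a barrier that comes to 21.5 kcal/mol above the separated molecules, in free energy (harmonic, 1 atm) at ωB97M-V/def2-TZVP//B3LYP-D3(BJ)/def2-SVP in the gas phase.

The treatment of the low modes is the next switch. With that switch thrown, the step has a barrier that comes to 21.6 kcal/mol above the separated molecules, in free energy (low modes after Grimme, 1 atm) at ωB97M-V/def2-TZVP//B3LYP-D3(BJ)/def2-SVP in the gas phase.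

The standard state is the remaining switch, so both free energies get a second entry. The harmonic version becomes a barrier that comes to 19.7 kcal/mol above the separated molecules, in free energy (harmonic, 1 M) at ωB97M-V/def2-TZVP//B3LYP-D3(BJ)/def2-SVP in the gas phase. The low-mode version becomes a barrier that comes to 19.7 kcal/mol above the separated molecules, in free energy (low modes after Grimme, 1 M) at ωB97M-V/def2-TZVP//B3LYP-D3(BJ)/def2-SVP in the gas phase.

Past the saddle point, the path runs on to the ring.

The step ends with a -46.1 kcal/mol reaction energy between the minima at the two ends of the path, in electronic energy at ωB97M-V/def2-TZVP//B3LYP-D3(BJ)/def2-SVP in the gas phase.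

The geometry method shows a -40.6 kcal/mol reaction energy between the minima at the two ends of the path, in electronic energy at B3LYP-D3(BJ)/def2-SVP in the gas phase.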